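Which bonds have to change in `CC(=O)N(C)c1ccc(-[c:5]2[n:4][s:9][c:2](=O)[o:8]2)s1>>CC(=O)N(C)c1ccc([C:5]#[N+:4][S-:9])s1.O=[C:2]=[O:8]`? Two bonds break, C5-O8 and S9-C2, and no new pair of atoms is joined. A sceptic starts by reading the drawing atom by atom. The reactant holds a five-membered ring that bears a carbonyl group and is linked to a thiophene ring with an amide side chain. The atoms of the first ring run C5, N4, S9, C2, O8 and back to C5. C2 carries the carbonyl oxygen, and C5 carries the thiophene ring. With C5-O8 and S9-C2 broken, the ring is open. C2 and O8 leave with the carbonyl oxygen as carbon dioxide, and C2-O8 rises to a double bond. C5, N4 and S9 stay on the thiophene ring as a chain. C5-N4 is drawn double in the ring and triple in the product, with a formal plus charge on N4 and a formal minus charge on S9.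

As drawn, from left to right, this step is a loss of carbon dioxide from a 1,3,4-oxathiazol-2-one to a nitrile sulfide.

The drawing leaves the energy open. How high is the saddle point that connects these two ends? How does that height depend on the level of theory? And where does the path end, relative to its start?

Any height needs its terms stated: unless something else is named, an energy here is an electronic energy at ωB97M-V/def2-TZVP on geometries from B3LYP-D3(BJ)/def2-SVP in the gas phase, and a barrier is counted from the reactant at its lowest located minimum. This saddle point carries a barrier in electronic energy above the reactant at its lowest located minimum at ωB97M-V/def2-TZVP//B3LYP-D3(BJ)/def2-SVP in the gas phase that comes to 39.8 kcal/mol.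

What does that figure owe to the level of theory, on structures that stay the same? Set side by side, the barrier in electronic energy above the reactant at its lowest located minimum in the gas phase, always with the saddle point and the minima on both sides as optimised at B3LYP-D3(BJ)/def2-SVP, comes to 32.2 kcal/mol at B3LYP-D3(BJ)/def2-SVP, 36.6 kcal/mol at M06-2X/6-311+G(d,p), 38.9 kcal/mol at M06-2X/def2-TZVP, 38.3 kcal/mol at PBE0-D3(BJ)/def2-SVP and 39.8 kcal/mol at ωB97M-V/def2-TZVP.

How far does each of the others lie from the geometry's own level? Each shift has to be known on its own. Going from B3LYP-D3(BJ)/def2-SVP to M06-2X/6-311+G(d,p)//B3LYP-D3(BJ)/def2-SVP, in electronic energy in the gas phase, raises the barrier, counted from the reactant at its lowest located minimum, by 4.4 kcal/mol. Next, going from B3LYP-D3(BJ)/def2-SVP to M06-2X/def2-TZVP//B3LYP-D3(BJ)/def2-SVP, in electronic energy in the gas phase, raises the barrier, counted from the reactant at its lowest located minimum, by 6.7 kcal/mol. Finally, going from B3LYP-D3(BJ)/def2-SVP to PBE0-D3(BJ)/def2-SVP//B3LYP-D3(BJ)/def2-SVP, in electronic energy in the gas phase, raises the barrier, counted from the reactant at its lowest located minimum, by 6.1 kcal/mol.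

That leaves the two ends of the path, with carbon dioxide gone from the molecule. The path ends with a reaction energy of 7.4 kcal/mol in electronic energy between the minima at the two ends of the path at B3LYP-D3(BJ)/def2-SVP in the gas phase. The calculation finds a reaction energy of 17.0 kcal/mol in electronic energy between the minima at the two ends of the path at ωB97M-V/def2-TZVP//B3LYP-D3(BJ)/def2-SVP in the gas phase.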